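Notes to self on one ketene step. Reaction as drawn: `[H]/N=[CH:5]\[CH:4]=[C:7]=[O:3]>>[H]/N=[CH:5]\[O:3][C:7]#[CH:4]`.

Groups first. C5 carries the imine, with a hydrogen on the nitrogen, and it has one hydrogen of its own. On the left C5 is bonded to C4. C4 is the end carbon of the ketene unit and also has one hydrogen. C7 is the middle carbon of that unit, drawn with double bonds to C4 and to O3. O3 is the terminal atom and carries nothing else. The right side looks different. C5 still has its imine, but its neighbour is now O3, and O3 links C5 to C7. C4 and C7 are drawn with a triple bond, and C4 keeps its hydrogen at the open end of the chain.

So the drawing asks for one bond to form and one to break: C5-O3 forms and C5-C4 breaks. C7-O3 drops to a single bond. C4-C7 is drawn double on the left and triple on the right. Net effect: the imine-bearing carbon moves from one end of the three-atom unit C4, C7, O3 to the other end. At the transition state the reacting atoms C5, C4, C7 and O3 form a ring of four atoms. For later use, by bond order is meant the Wiberg bond order in the IAO basis.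

Now to what the structures alone would lead one to expect. The forecaster reasoned that a ketene should be clearly more stable than its alkynyl ether isomer. It argued that the carbon-oxygen double bond should be worth more than a carbon-oxygen single bond plus the extra carbon-carbon bond order. The forecaster concluded that a step this uphill would place the transition state late. The new carbon-oxygen bond should then be substantially formed at that point, and the old carbon-carbon bond should be largely gone.

For the height, the forecaster pictured a passage through a four-centred arrangement with C5 bridging C4 and O3. The forecaster reasoned that C5 would have to rehybridise while bonding to both ends, and it concluded that this would set the height of the barrier. The forecaster argued that breaking and forming should run in step, since a free migrating fragment or a full zwitterion would cost far more. It also expected a single concerted stage with no intermediate along the way.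

On to the path itself, starting from the reactant end. The level is B3LYP-D3(BJ)/def2-SVP in the gas phase and the energies are given in electronic energy, unless something else is named; a barrier is counted from the minimum at the reactant end of the path. The thing to look at is where C5 stands between C4 and O3. 1% into the stretch of the path in which the bonds change, the electronic energy at B3LYP-D3(BJ)/def2-SVP in the gas phase stands at 9.7 kcal/mol above the minimum at the reactant end of the path; C5-O3 is 3.11 Å long (bond order 0.04), C5-C4 is 1.51 Å long (0.96).

Next question: where along the path is the top? The transition state comes at 72% of the stretch of the path in which the bonds change. At the transition state, C5-O3 is less advanced than C5-C4. As for the placing of that saddle point, the blind forecast that the transition state would be late does not hold: judged by how far the bond changes have come, the transition state is central.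

How high is that top? The climb comes out as an 86.1 kcal/mol barrier in electronic energy above the minimum at the reactant end of the path at B3LYP-D3(BJ)/def2-SVP in the gas phase. Next to it stands an 85.8 kcal/mol barrier in electronic energy above the minimum at the reactant end of the path at ωB97M-V/def2-TZVP//B3LYP-D3(BJ)/def2-SVP in the gas phase. On the height, the blind forecast of 50.0 kcal/mol for the barrier in electronic energy above the minimum at the reactant end of the path at B3LYP-D3(BJ)/def2-SVP in the gas phase came out 36.1 kcal/mol too low.

Do the two bonds change together or one after the other? C5-C4 reaches half of its change at 46% of the stretch of the path in which the bonds change, and C5-O3 reaches half of its change at 81% of that stretch. The blind forecast that the two bonds would change together along the path does not hold: along the path C5-C4 changes before C5-O3.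

How many stages does the path run in? The forecast that the path would run in one stage holds: along the path the bonds change in one stage.

Now the far side of the top. What to look at there is what has become of the two contacts at C5. 99% into the stretch of the path in which the bonds change, the electronic energy at B3LYP-D3(BJ)/def2-SVP in the gas phase stands at 57.2 kcal/mol above the minimum at the reactant end of the path; C5-O3 is 1.47 Å long (bond order 0.83), C5-C4 is 2.78 Å long (0.03). The point at 99% of that stretch is not the path's end: its energy stands 18.8 kcal/mol above the minimum at the product end of the path. The calculation gives a reaction energy of 38.4 kcal/mol in electronic energy between the minima at the two ends of the path at B3LYP-D3(BJ)/def2-SVP in the gas phase.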